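In `[CH:1]#[N+:4][NH-:8].CCO[C:6](C)=[CH2:3]>>CCO[C@@:6]1(C)[NH:8][N:4]=[CH:1][CH2:3]1` the bonds to be made are C1-C3 and N8-C6. No bond is broken outright: C1-N4, drawn triple, drops to a double bond, and C3-C6 drops to a single bond. Both new bonds form in the same step.

Which atoms does each reactant bring? `[CH:1]#[N+:4][NH-:8]` is a chain of three heavy atoms. C1 carries one hydrogen and is triply bonded to N4, which bears the formal positive charge, and N8 at the other end carries one hydrogen and the formal negative charge. `[CH2:3]=[C:6](C)OCC` brings a carbon-carbon double bond: C3 is its methylene end, and C6 carries the ethoxy group and a methyl group.

Which end meets which? The labels pair C1 with the methylene end C3, and N8 with C6, the carbon that holds the ethoxy group. Each end of the chain thus finds one carbon of the double bond.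

What does the new skeleton look like? The drawn product `CCO[C@:6]1(C)[CH2:3][CH:1]=[N:4][NH:8]1` has a ring of five atoms, running C1, C3, C6, N8, N4 and back to C1. N4 and N8 remain joined, and the formal charges are gone: N8 keeps its hydrogen as a neutral ring nitrogen, and C1 keeps its hydrogen beside the double bond to N4. C3 is now a ring methylene between C1 and C6. C6 is a stereocentre bearing the ethoxy group, the methyl group, N8 and C3, and the product is drawn with one configuration there.

What lies between these structures? At the transition state the reacting atoms form a ring of five atoms, with C1-C3 and N8-C6 as the two bonds that close it.

How high is that saddle point? Energies are electronic, at B3LYP-D3(BJ)/def2-SVP; the barrier is counted from the complex of the two partners; each number in a solvent rests on single points at the gas-phase geometries and is set against the gas phase; 0.5 kcal/mol or less counts as about the same. The calculation finds a barrier of 14.1 kcal/mol in the gas phase for this step. For acetonitrile, the conductor-like model raises the barrier by 1.0 kcal/mol; SMD raises it by 0.2 kcal/mol: the second counts as about the same as in the gas phase. For toluene, the conductor-like model raises the barrier by 0.5 kcal/mol; SMD lowers it by 0.2 kcal/mol: both count as about the same as in the gas phase. In the conductor-like model the barrier comes out about the same in acetonitrile and in toluene: 0.5 kcal/mol apart.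

Which atoms carry the change in bonding? Charges are IAO charges. The labelled atoms are C1, N4 and N8 of the chain and C3 and C6 of the double bond; at them C1-C3 and N8-C6 form, C1-N4 drops to a double bond and C3-C6 drops to a single bond. At the transition state the labelled atoms bear 0.15 e less charge, signs aside, than at the reactant end of the path. In every 100 steps computed alike whose labelled atoms bear over 0.10 e less charge, signs aside, at the transition state, acetonitrile in the conductor-like model lowers the barrier in 31, raises it in 32 and leaves it about the same in 37: this step belongs to the 32 with the higher barrier; in SMD acetonitrile leaves this step's barrier about the same.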